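What barrier and what transition state belong to the rearrangement `C[C:2]1(C)CC(=O)[C:7](N)=[C:9]1[OH:6]>>[H]/[O+:6]=[C-:9]\[C:7]1(N)C(=O)C[C:2]1(C)C`?

The forecaster reasoned that nothing in this step would pay for itself. It argued that a five-membered ring with a double bond would contract to a four-membered ring bearing a quaternary carbon. The forecaster thought that a neutral conjugated reactant would give way to a charge-separated fragment with hardly any stabilization. A step so strongly uphill should have its saddle point placed toward the product, with C2 largely bonded to C7 and its old bond to C9 extensively stretched. The forecaster concluded that the transition state would be late.

The substituents were expected to point the same way. The forecaster judged that the amino group would make C7 an unattractive terminus for a migrating alkyl group. It reasoned that the hydroxyl group on C9 would donate into that centre as C2 departed and would keep the barrier from being absurd. The carbon with two methyl groups should migrate somewhat better than a bare methylene would. The conjugation of the ring ketone was thought to add to the cost of twisting into a bridged arrangement. The forecaster pictured C2 roughly midway between C7 and C9 but tilted toward C7. It expected the forming bond to be the shorter of the two, and it guessed a figure for each. The forecaster guessed a barrier of the kind that an uncatalysed alkyl shift to a charge-separated product would have.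

The drawn structures fix the atoms at stake. C2 carries two methyl groups, C7 the amino group and C9 the hydroxyl group. C2-C9 breaks and the new bond C2-C7 forms, which turns the five-membered ring of the reactant into the four-membered ring of the product. In the product as drawn, O6 carries a formal positive charge and C9 a formal negative one.

The calculation establishes that the path has a single stage, with a single imaginary frequency of 305i cm-1. In that mode, C2-C7 makes up 91% of the stretching of the two forming and breaking bonds in the imaginary mode, and C2-C9 makes up 9% of the stretching of the two forming and breaking bonds in the imaginary mode.

Energies come next, and unless something else is named, an energy here is an electronic energy at ωB97M-V/def2-TZVP on geometries from B3LYP-D3(BJ)/def2-SVP in the gas phase, and a barrier is counted from the minimum at the reactant end of the path. For the whole step the computed value is a reaction energy of 70.5 kcal/mol in electronic energy between the minima at the two ends of the path at ωB97M-V/def2-TZVP//B3LYP-D3(BJ)/def2-SVP in the gas phase. To complete the shift the molecule has to pass a barrier of 88.4 kcal/mol in electronic energy above the minimum at the reactant end of the path at ωB97M-V/def2-TZVP//B3LYP-D3(BJ)/def2-SVP in the gas phase. The blind forecast of 58.0 kcal/mol for the barrier in electronic energy above the minimum at the reactant end of the path at ωB97M-V/def2-TZVP//B3LYP-D3(BJ)/def2-SVP in the gas phase was 30.4 kcal/mol too low.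

Geometry is the following question. For the forming bond the optimised structures have a C2-C7 distance of 1.59 Å at the product end of the path and a C2-C7 distance of 1.99 Å at the transition state. The forecast of 1.90 Å for C2-C7 was 0.09 Å too short, which counts as a hit. The breaking bond starts from a C2-C9 distance of 1.51 Å at the reactant end of the path and reaches a C2-C9 distance of 2.29 Å at the transition state. The forecast of 2.05 Å for C2-C9 was 0.24 Å too short.

The electronic side of the same structure remains to be read, and the bond orders are of Wiberg's kind, in the IAO basis and the charges are IAO charges, at B3LYP-D3(BJ)/def2-SVP. The two bonds to C2 show a bond order of 0.50 for C2-C7 at the transition state and a bond order of 0.20 for C2-C9. The two bonds around C9 show a bond order of 1.30 for C9-O6 and a bond order of 1.20 for C9-C7. Counted as progress, C2-C7 stands at 55% of its change in bond order, and C2-C9 stands at 81% of its change in bond order. Over the pair, the two forming and breaking bonds have made 68% of their change in bond order on average. The blind forecast that the transition state would be late holds: the transition state is late.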